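`COC(=O)[C:4]1(C(=O)OC)[CH2:8][N:9]1c1ccc(Br)cc1`

Which bonds have to be made and broken here? C4-C8 and N9-C8, and you can read both off the reaction as drawn: `COC(=O)[C:4]1(C(=O)OC)[CH2:8][N:9]1c1ccc(Br)cc1>>COC(=O)[C-:4](C(=O)OC)[N+:9](c1ccc(Br)cc1)=[CH2:8]`. The step drawn here, read from left to right, is a ring opening of an aziridine to an azomethine ylide.

Start with the reactant. What is in its three-membered ring? You have three atoms there: C4, C8 and N9. C4 carries no hydrogen. Besides its two ring bonds it bears two methyl ester groups, each attached through its carbonyl carbon. C8 is a ring methylene carbon, with two hydrogens and no other substituent. N9 bears a phenyl ring, and that ring has a bromine para to the nitrogen. The reactant has no formal charge on any atom.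

Now, which ring bond goes? C4-C8 breaks, the bond between the carbon with the two esters and the methylene carbon. The ring is open at that point, and N9 stays attached to C4. N9-C8 rises to a double bond.

What do you find on the right-hand side? The new feature is a chain of three atoms, C8, N9 and C4, in place of the ring. C8 is now a methylene end, doubly bonded to N9. N9 bears a formal positive charge, along with its bromophenyl ring. C4 bears a formal negative charge, along with its two ester groups. Is any atom gained or lost? None is: both sides have the same atoms, and the charges on the right cancel.

Electronic energies in the gas phase, barriers from the reactant at its lowest located minimum; both levels on geometries from B3LYP-D3(BJ)/def2-SVP. The barrier of this step: 28.6 kcal/mol at B3LYP-D3(BJ)/def2-SVP; 28.2 kcal/mol at B3LYP-D3(BJ)/def2-TZVP; the move, -0.4 kcal/mol. Over 57 steps of the class, computed alike, that change has a median of +0.6 kcal/mol; its middle eight tenths run from 0.0 kcal/mol to +0.6 kcal/mol: this step lies under the lower end of that span. Add the class's median to a barrier at B3LYP-D3(BJ)/def2-SVP: in eight of ten or more of these steps the sum lay within 0.6 kcal/mol of the barrier at B3LYP-D3(BJ)/def2-TZVP; on a next step of the class allow for as much. This step's own sum, 29.2 kcal/mol, misses its barrier at B3LYP-D3(BJ)/def2-TZVP by 1.0 kcal/mol: more than the allowance.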